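I begin with the drawing: `N#Cc1ccc([C:6]#[N+:8][CH-:7][C:4](C(F)(F)F)=[O:5])cc1>>N#Cc1ccc(-[c:6]2[n:8][cH:7][c:4](C(F)(F)F)[o:5]2)cc1`. C4 carries the trifluoromethyl group and is double-bonded to O5. C7 stands between C4 and N8, and it holds one hydrogen and the formal negative charge. N8 holds the formal positive charge and is triple-bonded to C6. C6 carries a benzene ring, and that ring bears a cyano group. The chain runs C6, N8, C7, C4, O5, so joining its two ends closes a ring. The ring in the product has five members.

The step drawn here, read from left to right, is a ring closure of a C-acyl nitrile ylide to an oxazole.

I list the changes. The new bond is C6-O5. No bond breaks in the drawing. On the right, C4-O5 drops to a single bond and C7-C4 gains double-bond character. C6-N8 is drawn triple on the left and stands in the ring on the right.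

Now my questions. How close are C6 and O5 at the saddle point? How far has the new bond come there? Do the other bonds of the chain move with it? Does charge pass from O5 to C6?

I fix my terms: the charges are IAO charges and the bond orders are of Wiberg's kind, in the IAO basis, at B3LYP-D3(BJ)/def2-SVP.

I go to the saddle point, a structure with a single imaginary frequency of 116i cm-1. The optimised structure has C6-O5 measuring 2.49 Å at the transition state, against C6-O5 measuring 1.36 Å at the product end of the path. For the new bond I read C6-O5 with a bond order of 0.17 at the transition state, and C6-O5 has made 10% of its change in bond order. Along the chain I find C7-C4 with a bond order of 1.27, C6-N8 with a bond order of 2.22 and C4-O5 with a bond order of 1.60.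

Next, the charge question. I set each atom's reactant value beside its value at the saddle point. For the oxygen, the calculation has -0.46 e on O5 at the reactant end of the path and -0.46 e on O5 at the transition state. For the carbon, it has 0.19 e on C6 at the reactant end of the path and 0.23 e on C6 at the transition state.

Where on the path am I? This is an early transition state.

Now the height. Here the level is ωB97M-V/def2-TZVP//B3LYP-D3(BJ)/def2-SVP in the gas phase, energies are told in free energy (low modes after Grimme, 1 atm) and a barrier is measured from the reactant at its lowest located minimum, save where something else is named. The calculation gives a 1.4 kcal/mol barrier above the reactant at its lowest located minimum, in free energy (low modes after Grimme, 1 atm) at ωB97M-V/def2-TZVP//B3LYP-D3(BJ)/def2-SVP in the gas phase.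

What happens to the climb in a polar continuum? At B3LYP-D3(BJ)/def2-SVP, in electronic energy, the SMD (solvation model based on density) continuum model of acetonitrile in place of the gas phase raises the barrier, counted from the reactant at its lowest located minimum, by 2.3 kcal/mol.

One thing remains: where does the step end? It ends with a -44.7 kcal/mol reaction energy between the reactant and the product, each at its lowest located minimum, in free energy (low modes after Grimme, 1 atm) at ωB97M-V/def2-TZVP//B3LYP-D3(BJ)/def2-SVP in the gas phase.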